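`C=CC[N+:1](=[CH2:3])[O-:2].CC(=O)O[CH:9]=[CH2:7]`

The ring in which the bonds change at the saddle point holds five reacting atoms, N1, C3, C9, C7 and O2, and the shape of that transition state is exo. These atoms carry their labels in the reaction as drawn: `C=CC[N+:1](=[CH2:3])[O-:2].CC(=O)O[CH:9]=[CH2:7]>>C=CC[N:1]1[CH2:3][C@@H:9](OC(C)=O)[CH2:7][O:2]1`. The step drawn here, read from left to right, is a 1,3-dipolar cycloaddition of a nitrone to an alkene.

The nitrone `C=CC[N+:1](=[CH2:3])[O-:2]` brings three of the five atoms. N1 carries the formal positive charge and O2 the formal negative charge, and N1 is drawn with a double bond to C3. C3 is a methylene end with two hydrogens and bears no other group. Beside O2 and C3, N1 bears an allyl group, attached through the methylene carbon of that group. The alkene `[CH2:7]=[CH:9]OC(C)=O`, vinyl acetate, brings the other two atoms, C9 and C7, which are joined by the drawn double bond. C7 is a methylene end with two hydrogens. C9 carries one hydrogen and the oxygen of an acetoxy group, and this group is the one substituent on the two reacting carbons of the alkene.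

Two bonds form. C3-C9 forms between the methylene end of the nitrone and the carbon bearing the acetoxy group. O2-C7 forms between the oxygen of the nitrone and the methylene end of the alkene. In the same step C3-N1 drops to a single bond, and C9-C7 drops to a single bond. N1-O2 is drawn as a single bond on both sides of the arrow, and N1 and O2 carry no formal charge in the product `C=CCN1C[C@@H](OC(C)=O)CO1`.

That product is a saturated five-membered ring, read round as N1, C3, C9, C7, O2 and back to N1. O2 stands between N1 and C7, and C9 stands between the two ring methylene carbons C3 and C7. The allyl group remains on N1 with its own double bond as drawn in the reactant. The acetoxy group remains on C9, which is drawn as a stereocentre with one defined configuration.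

Counted from the complex of the two partners, the energies are electronic, at B3LYP-D3(BJ)/def2-SVP in the gas phase; how far a bond has come is measured by the share made of its change in Wiberg bond order from end to end of the path. 16.4 kcal/mol is the barrier, -22.5 kcal/mol the reaction energy. The saddle point has C3-C9 at 2.15 Å (bond order 0.40) and O2-C7 at 2.09 Å (bond order 0.38). There the two forming bonds have come 40% of their way on the mean; in its class, 415 steps computed alike, the median is 39% and eight of ten lie between 30% and 42%: this step lies inside that span. Cut in two at their median reaction energy, -20.9 kcal/mol, these steps part so: the more downhill half has its saddle points at a median of 37%, the other half at 41%: in this class the bonds have come less far at the saddle points of the more downhill steps; this step is of the more downhill half. Three classes computed alike, in the order of their median reaction energies, each with that median and with the median of how far the bonds have come at its saddle points: 46 steps of the kind a 1,3-dipolar cycloaddition of a nitrile ylide to an alkyne: -91.5 kcal/mol, 16%; this step's own class, 415 steps: -20.9 kcal/mol, 39%; 58 steps of the kind a 1,5-electrocyclisation of a vinyldiazo compound to a 3H-pyrazole: -2.4 kcal/mol, 41%. On a next step of this step's class allow for 9 points to either side of the class's median: eight of ten or more of its steps lie within that; less far the more downhill that next step is. At the more reliable ωB97M-V/def2-TZVP the median reaction energy for the 1,5-electrocyclisation of a vinyldiazo compound to a 3H-pyrazole would be about -9 kcal/mol in place of -2.4 kcal/mol.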